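Notes to self on the ring-opening step of `CC1(N)CCC1` with `C=O`. On seeing the structures, the forecaster thought of a six-centre group transfer. It reasoned that the ring bond of the four-membered ring would play the part that a carbon-carbon double bond usually plays in an ene-type process.

What the drawing itself says, so I can find it again: `[O:4]=[CH2:3].C[C:2]1([NH2:7])CC[CH2:5]1>>[H]/[N:7]=[C:2](/C)CC[CH2:5][CH2:3][OH:4]`. C2 is the ring carbon that carries the methyl group and the amino nitrogen N7. C5 is a ring methylene next to C2. Between reactant and product, C3-C5 forms and O4-H7 forms, while C5-C2 breaks and N7-H7 breaks. In the product, `[H]/[N:7]=[C:2](/C)CC[CH2:5][CH2:3][OH:4]`, the ring is open, C2 and N7 share a double bond, and C3 and O4 share a single bond with H7 on the oxygen. The reacting atoms O4, C3, C5, C2, N7 and H7 make up a ring of six atoms at the saddle point. Two molecules go in and one molecule comes out.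

Now the forecaster's reasoning, kept short. On the barrier, the forecaster reasoned that a sigma bond to carbon would have to break with little polar assistance. It expected some help from the nitrogen lone pair pushing into the forming double bond, and it expected the product to lie well below the reactants. The forecaster concluded that the cost of the sigma-bond cleavage should still decide the barrier height. On C5-C2, the forecaster reasoned that the ring bond should be clearly stretched but not severed, since a four-membered ring was thought to lengthen easily. On the hydrogen, the forecaster pictured H7 sitting between its donor N7 and its acceptor O4, so the O4-H7 distance should be that of a transfer in mid-course. On the look of the saddle point, the forecaster argued that bond making and bond breaking would both be partly advanced, and it concluded that the transition state should be central.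

Then the calculation, geometry before energy. The four changing distances come out as C3-C5 at 2.28 Å and O4-H7 at 1.71 Å and C5-C2 at 2.41 Å and N7-H7 at 1.04 Å at the transition state. Before any bond orders, a definition I need to keep straight: by bond order is meant the Wiberg bond order in the IAO basis, by charge the IAO charge, at B3LYP-D3(BJ)/def2-SVP on the data set's geometries. For the two carbon-carbon bonds the calculation gives C5-C2 with a bond order of 0.28 at the transition state and C3-C5 with a bond order of 0.40. For the two bonds to hydrogen it gives N7-H7 with a bond order of 0.78 and O4-H7 with a bond order of 0.10. The two bonds that change order without forming or breaking show up as C2-N7 with a bond order of 1.46 and C3-O4 with a bond order of 1.57.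

How far has each bond come? On the carbon skeleton: C5-C2 has made 70% of its change in bond order, and C3-C5 has made 40% of its change in bond order. On the hydrogen transfer: N7-H7 has made 16% of its change in bond order, and O4-H7 has made 12% of its change in bond order. Set side by side: at the transition state, C3-C5 is less advanced than C5-C2, and C3-C5 is further along than N7-H7 at the transition state. As an average over the set: the four forming and breaking bonds have made 35% of their change in bond order on average at the transition state.

The charges are worth a line too. On the carbon that changes partners the calculation finds a charge of -0.44 e on C5, and on the carbon it separates from a charge of 0.26 e on C2. The carbonyl pair shows a charge of -0.53 e on O4 and a charge of 0.07 e on C3.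

Energies next, with the convention stated once: the level is B3LYP-D3/TZVP in the gas phase and the energies are given in electronic energy, unless something else is named; a barrier is counted from the separate reactants, each as the data set optimised it on its own. The RGD1 data set gives the energies, at B3LYP-D3/TZVP; ours, on the set's geometries, are the bond orders and charges, at B3LYP-D3(BJ)/def2-SVP; the set assigned the saddle point to this reaction with a trained classifier, and it reports no path followed from it at a DFT level. The calculation gives a 32.4 kcal/mol barrier in electronic energy at B3LYP-D3/TZVP in the gas phase (above the separate reactants, each as the data set optimised it on its own). For the balance of the two sides it gives a reaction energy in electronic energy at B3LYP-D3/TZVP in the gas phase (between the molecules of the two sides, each as the data set optimised it on its own) that comes to -30.4 kcal/mol. For the back reaction it gives a reverse barrier of 62.8 kcal/mol in electronic energy at B3LYP-D3/TZVP in the gas phase (above the product as the data set optimised it on its own).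

Verdicts, item by item. On the barrier: the blind forecast of 42.0 kcal/mol for the barrier in electronic energy at B3LYP-D3/TZVP in the gas phase (above the separate reactants, each as the data set optimised it on its own) was 9.6 kcal/mol too high. On the breaking ring bond: the blind forecast of 2.05 Å for C5-C2 at the transition state was 0.36 Å too short. On the forming bond to hydrogen: the forecast of 1.30 Å for O4-H7 was 0.41 Å too short. On the position of the saddle point: the blind forecast that the transition state would be central does not hold: the saddle point is early. A second calculation, at the more reliable ωB97M-V/def2-TZVP//B3LYP-D3(BJ)/def2-SVP and with each molecule at its lowest located minimum, gives this step a forward barrier of 41.6 kcal/mol.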